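`CO[B:4](OC)[CH2:6][C:8]#[CH:3].[CH2:7]=[O:1]>>CO[B:4](OC)[O:1][CH2:7][CH:3]=[C:8]=[CH2:6]`

`CO[B:4](OC)[CH2:6][C:8]#[CH:3].CC(C)[CH:7]=[O:1]>>CO[B:4](OC)[O:1][C@@H:7](C(C)C)[CH:3]=[C:8]=[CH2:6]`

The pair shown is made of two reactions of a single class: each time, from left to right as drawn, a propargylboration of an aldehyde, in which the far end of the triple bond takes the carbonyl carbon over a ring of six.

Single change between the two: the group on C7, hydrogen in the hydrogen member, isopropyl in the isopropyl member. Left-hand side, both members: two molecules. One is the boron compound, where B4 carries two methoxy groups and the methylene carbon C6, and C6 is joined to C8 of the triple bond C3-C8, with C3 as the terminal carbon. The other is the aldehyde, with its carbonyl bond O1-C7. Right-hand side, both members: one molecule, an allene, with a chain running from B4 through O1 and C7 to C3, then C8, and C6 as the methylene end. New on the right: C3-C7 forms and B4-O1 forms. Gone: C6-B4 breaks. C3-C8 drops to a double bond, C8-C6 rises to a double bond, O1-C7 drops to a single bond. Where the changed group sits: directly on C7, an atom whose bonds change, on each side. On the left C7 is the carbonyl carbon; on the right it is bonded to O1 and C3.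

Neither kind of energy has structures of its own: structures and harmonic frequencies are those of B3LYP-D3(BJ)/def2-SVP; two reaction energies within 1.0 kcal/mol of each other are too close to call; otherwise the more negative one is named as the lower; neither the level nor the medium changes: each number is a reaction energy at B3LYP-D3(BJ)/def2-SVP in the gas phase; both reaction energies are defined alike: the difference between the separate, relaxed molecules of the two sides, with the left-hand side subtracted; free energy is meant at 298.15 K, with each molecule as an ideal gas at 1 atm; both reactions join two molecules into one; the entropy lost with the free motion of two molecules enters only the free energy, with a plus sign.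

The hydrogen member's reaction energy in electronic energy amounts to -53.0 kcal/mol, the isopropyl member's to -48.0 kcal/mol: a difference of 5.0 kcal/mol, and the hydrogen member lies lower.

Taken in free energy, the reaction energy is -38.2 kcal/mol in the hydrogen member's case and -32.2 kcal/mol in the isopropyl member's; the hydrogen member's reaction energy is the lower of the two, by 6.0 kcal/mol.

Run the isopropyl member's reaction forwards and the hydrogen member's backwards, on paper: the energy of that exchange is the isopropyl member's reaction energy less the hydrogen member's.

The shifts from electronic energy to free energy are +14.8 kcal/mol (the hydrogen member) and +15.8 kcal/mol (the isopropyl member); with its sign, the difference is +5.0 kcal/mol before and +6.0 kcal/mol after the change, 1.0 kcal/mol apart.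

For this class the count runs over 37 pairs, which draw on 41 reactions: the median sizes are 16.4 kcal/mol for the shift of a reaction energy and 1.0 kcal/mol for the change of a difference; in eight pairs out of ten the change stays at 1.3 kcal/mol or less; a lower member can be named in electronic energy in 26 pairs: in free energy the same member is lower in 23, the other in none, and the call is too close in 3; this pair was itself counted for the class.

If a further pair from the class is to be judged, take the difference as it stands in electronic energy and use that value in free energy: eight pairs out of ten stay within 1.3 kcal/mol; the lower member stays the lower in 23 of 26 pairs that can be ranked; one reaction energy alone shifts by 16.4 kcal/mol in the median, at least double the 1.0 kcal/mol of a difference; what is measured is the change of the kind of energy, not the error of the harmonic treatment.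

This pair: a change of 1.0 kcal/mol in the difference, within the 1.3 kcal/mol that covers eight pairs in ten; the ranking is the same both times: the hydrogen member lies lower in electronic energy and in free energy.

How often such an estimate holds was counted on some computed cases of the class; for further cases it may hold less often.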